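`[N-:8]=[N+:4]=[O:9].CS(=O)(=O)/[CH:6]=[CH:3]/C`

C6 carries a methylsulfonyl group and one hydrogen, C3 carries a methyl group and one hydrogen, and the two carbons share a trans double bond. The other molecule is an open chain of three atoms, with N8 at one end, N4 in the middle and O9 at the other end. The reaction as drawn is `[N-:8]=[N+:4]=[O:9].CS(=O)(=O)/[CH:6]=[CH:3]/C>>CS(=O)(=O)[C@H:6]1[N:8]=[N:4][O:9][C@@H:3]1C`.

As drawn, from left to right, this step is a 1,3-dipolar cycloaddition of nitrous oxide to an alkene.

Which bonds are new? O9-C3 forms and N8-C6 forms, and the product holds a five-membered ring of C3, C6, N8, N4 and O9.

What should this step cost? One would expect the ends of the dipole to be weakly nucleophilic and weakly electrophilic at once. The forecaster reasoned that the dipole must bend considerably to reach the ring, and that this bending costs a lot before the new bonds give anything back. The sulfonyl group on C6 should lower the empty orbital of the alkene and help the dipole engage. The methyl group on C3 should nearly cancel that help.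

And the overall energy? The forecaster reasoned that trading two pi bonds for two sigma bonds should pay. The lost stabilisation of the bent dipole and the weak nitrogen-oxygen single bond should blunt that gain, leaving a moderately downhill step.

How high is the barrier? Unless something else is named, barriers are counted from the separated molecules and given in electronic energy, in the gas phase, at ωB97M-V/def2-TZVP//B3LYP-D3(BJ)/def2-SVP. The calculation gives a 28.9 kcal/mol barrier at ωB97M-V/def2-TZVP//B3LYP-D3(BJ)/def2-SVP in the gas phase, in electronic energy, above the separated molecules. The blind forecast of 26.0 kcal/mol for the barrier in electronic energy above the separated molecules at ωB97M-V/def2-TZVP//B3LYP-D3(BJ)/def2-SVP in the gas phase was 2.9 kcal/mol too low.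

What does the kind of energy do to that figure? With zero-point energy the saddle point has a 29.8 kcal/mol barrier at ωB97M-V/def2-TZVP//B3LYP-D3(BJ)/def2-SVP in the gas phase, in electronic energy with zero-point energy, above the separated molecules. The enthalpy of activation is the heat taken up at constant pressure in passing from the reactants to the saddle point, with vibrational and thermal terms included. In enthalpy the step shows a 29.0 kcal/mol barrier at ωB97M-V/def2-TZVP//B3LYP-D3(BJ)/def2-SVP in the gas phase, in enthalpy, above the separated molecules. Free energy comes out as a 40.7 kcal/mol barrier at ωB97M-V/def2-TZVP//B3LYP-D3(BJ)/def2-SVP in the gas phase, in free energy (harmonic, 1 atm), above the separated molecules. A separate treatment of the low modes yields a 41.2 kcal/mol barrier at ωB97M-V/def2-TZVP//B3LYP-D3(BJ)/def2-SVP in the gas phase, in free energy (low modes after Grimme, 1 atm), above the separated molecules. The other standard state yields a 38.8 kcal/mol barrier at ωB97M-V/def2-TZVP//B3LYP-D3(BJ)/def2-SVP in the gas phase, in free energy (harmonic, 1 M), above the separated molecules. That standard state with the low modes treated apart yields a 39.3 kcal/mol barrier at ωB97M-V/def2-TZVP//B3LYP-D3(BJ)/def2-SVP in the gas phase, in free energy (low modes after Grimme, 1 M), above the separated molecules.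

From where is the climb counted? The two molecules also form a complex, and this zero gives a 32.3 kcal/mol barrier at ωB97M-V/def2-TZVP//B3LYP-D3(BJ)/def2-SVP in the gas phase, in electronic energy, above the complex of the two partners. Counted from the complex of the two partners the barrier in electronic energy at B3LYP-D3(BJ)/def2-SVP in the gas phase is 5.7 kcal/mol higher than counted from the separated molecules. One caution: in a basis of this size each partner borrows the other's basis functions once the two are close, which lowers the complex and the transition state by a few kcal/mol against the separated molecules (basis-set superposition).

Where does the step lead? The path shows a -7.3 kcal/mol reaction energy at ωB97M-V/def2-TZVP//B3LYP-D3(BJ)/def2-SVP in the gas phase, in electronic energy, between the minima at the two ends of the path. The optimised structures have a -2.7 kcal/mol reaction energy at B3LYP-D3(BJ)/def2-SVP in the gas phase, in electronic energy, between the minima at the two ends of the path. The calculation finds a -10.8 kcal/mol reaction energy at ωB97M-V/def2-TZVP//B3LYP-D3(BJ)/def2-SVP in the gas phase, in electronic energy, between the separate, relaxed molecules of the two sides. The blind forecast of -16.0 kcal/mol for the reaction energy in electronic energy between the separate, relaxed molecules of the two sides at ωB97M-V/def2-TZVP//B3LYP-D3(BJ)/def2-SVP in the gas phase was 5.2 kcal/mol too low.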